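`C[C:3](=[O:6])[N:9](C1OCCO1)[SiH3:1]`

Si1-O6 and Si1-N9 are the two bonds to make and break in `C[C:3](=[O:6])[N:9](C1OCCO1)[SiH3:1]>>C/[C:3]([O:6][SiH3:1])=[N:9]\C1OCCO1`. As drawn, from left to right, this step is a 1,3-shift of a silyl group from nitrogen to oxygen. On the left stands an amide whose nitrogen carries three groups. N9 is bonded to the carbonyl carbon C3, to the silyl group through Si1, and to a carbon of a five-membered ring. That ring holds two oxygens and two methylene carbons, and its carbon on N9 lies between the two ring oxygens. C3 carries a methyl group and is double bonded to O6. Si1 carries three hydrogens, and N9 has no hydrogen. On the right stands a silyl imidate, a neutral isomer of the amide. N9-C3 rises to a double bond, and C3-O6 drops to a single bond. C3 in the product is bonded to the methyl group, to N9 and to O6. O6 has C3 and Si1 as its two neighbours, and N9 has C3 and the ring carbon as its two. The geometries come from B3LYP-D3(BJ)/def2-SVP and stay the same at both levels; the energies are electronic, in the gas phase; each reaction energy is taken between the reactant and the product, each at its lowest located minimum. From B3LYP-D3(BJ)/def2-SVP to B3LYP-D3(BJ)/def2-TZVP this step's reaction energy goes from 5.6 kcal/mol to 3.2 kcal/mol, a shift of -2.4 kcal/mol. Within the class, over 198 counted steps, the same change of level shifts the reaction energy by -1.7 kcal/mol in the median, by -2.3 kcal/mol to -1.5 kcal/mol in eight of ten; this step, one of those counted, lies under that span. With a further step of this class in hand, take 1.7 kcal/mol off the value at B3LYP-D3(BJ)/def2-SVP, and the result estimates its reaction energy at B3LYP-D3(BJ)/def2-TZVP, usually to within 0.6 kcal/mol, as far as that span reaches from the median; what the margin covers is the shift's spread among the counted steps, not the error of either level. This step by the rule: 5.6 kcal/mol less 1.7 kcal/mol comes to 3.9 kcal/mol, where B3LYP-D3(BJ)/def2-TZVP gives 3.2 kcal/mol, a gap of 0.7 kcal/mol, outside the margin.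

How often such an estimate holds was counted on some computed cases of the class; for further cases it may hold less often.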